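The question is what happens bond by bond when these two molecules become one, and how far the step's reaction energy is corrected. As drawn, `C[C:3]#[N+:2][O-:4].COC(=O)[C:9](OC(C)=O)=[CH2:8]>>COC(=O)[C@:9]1(OC(C)=O)[O:4][N:2]=[C:3](C)[CH2:8]1`, a methyl group sits on C3 of the first molecule, and the second molecule carries two groups on C9, a methyl ester and an acetate joined through its oxygen, while its other alkene carbon, C8, is a methylene end. As drawn, from left to right, this step is a 1,3-dipolar cycloaddition of a nitrile oxide to an alkene. The nitrile oxide here is acetonitrile oxide: C3 is triple-bonded to N2, which bears a positive formal charge, and O4 bears a negative one. The alkene is a methyl acrylate with an acetate on its inner carbon, and C8-C9 is its double bond. The product is one neutral molecule, `COC(=O)[C@:9]1(OC(C)=O)[O:4][N:2]=[C:3](C)[CH2:8]1`, with a five-membered ring containing C3, N2, O4, C9 and C8. Two bonds form: C3-C8 joins the nitrile carbon to the methylene end, and O4-C9 joins the oxide oxygen to the carbon bearing the ester and the acetate. C3-N2 drops to a double bond, and C8-C9 drops to a single bond. The formal charges on N2 and O4 are gone on the product side. No atom leaves either molecule. C9 bears four different groups in the product and is drawn as a stereocentre of one configuration.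

In this class two molecules become one; a single level serves throughout, B3LYP-D3(BJ)/def2-SVP in the gas phase, for geometries and harmonic frequencies too; both reaction energies are taken between the separate, relaxed molecules of the two sides, the reactant side's energy being taken off the product side's; free energies are for ideal gases at 298.15 K, each species at 1 atm. The electronic reaction energy of this step, -44.4 kcal/mol, becomes -27.9 kcal/mol in free energy: the correction amounts to +16.5 kcal/mol. By itself the entropy term is +14.1 kcal/mol: of two molecules' translation and rotation only one molecule's is left in the product; the rest of the correction, +2.4 kcal/mol, is zero-point energy and thermal enthalpy. Leaving the class aside and counting all 22,021 computed steps in which two molecules become one, none larger than 28 non-hydrogen atoms, the corrections centre on a median of +18.1 kcal/mol, with four in five between +16.1 kcal/mol and +19.7 kcal/mol; a step of an unknown class can go by this: add 18.1 kcal/mol to its electronic reaction energy, give or take 2.0 kcal/mol. That count is mostly of cycloadditions, though, and a whole class of any kind can lie outside its margin, often at about 15 kcal/mol. Among 1,539 counted steps of this class the median correction is +17.3 kcal/mol; +15.4 kcal/mol to +18.5 kcal/mol holds four in five; the step told here stands inside that range. The finer rule puts the reaction energy in free energy of a further step of the class at its electronic reaction energy plus 17.3 kcal/mol, margin 1.9 kcal/mol, as far as that range reaches from the median; the two margins come from how far the corrections scatter; the error of the level itself is in neither. Worked on this step, the rule by the count of molecules gives -26.3 kcal/mol; computed: -27.9 kcal/mol; 1.6 kcal/mol apart, inside the count's margin of 2.0 kcal/mol. With the class's median instead, -44.4 kcal/mol plus 17.3 kcal/mol makes -27.1 kcal/mol, 0.8 kcal/mol away from the computed -27.9 kcal/mol, inside the class's margin of 1.9 kcal/mol; of the two the class's rule lands nearer. With the geometries unchanged, a better level, ωB97M-V/def2-TZVP, gives this step an electronic reaction energy of -52.1 kcal/mol.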